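`CO[C@@H:1]1[CH:5]=[C:3](c2ccncc2)[C:2]1=O`

A methoxy group and one hydrogen sit on C1 of the reactant `CO[C@@H:1]1[CH:5]=[C:3](c2ccncc2)[C:2]1=O`, a pyridyl group sits on C3, and one hydrogen sits on C5, while C2 carries the carbonyl oxygen. The pyridyl group is attached through the ring carbon opposite its nitrogen. The carbocycle of this molecule has four members and holds one carbon-carbon double bond and one ketone carbonyl group. The pyridine ring, with six members, hangs from it as a substituent. Going round the carbocycle, the atoms run C1, C5, C3, C2, and the ring closes on C1. The carbonyl carbon C2 therefore has the methoxy-bearing carbon C1 as one ring neighbour and the pyridyl-bearing carbon C3 as the other. As drawn, C1 is a stereogenic centre. In the step `CO[C@@H:1]1[CH:5]=[C:3](c2ccncc2)[C:2]1=O>>CO/[CH:1]=[CH:5]/[C:3](c1ccncc1)=[C:2]=O`, the ring opens: C2-C1 breaks, and no new bond forms between atoms that were apart. C2-C3 rises to a double bond, C5-C1 rises to a double bond, and C3-C5 drops to a single bond. The product `CO/[CH:1]=[CH:5]/[C:3](c1ccncc1)=[C:2]=O` is an open chain that runs from the methoxy group through C1, C5 and C3 to C2 and ends at the carbonyl oxygen, which stays on C2. The methoxy group stays on C1, and the pyridyl group stays on C3, which now stands next to the chain end C2. C1 and C5 each keep their hydrogen. The stereogenic centre at C1 is gone. In its place the drawn product has a stereogenic double bond, with the methoxy group and C3 trans across it. No bond of the pyridine ring or of the methoxy group stands among the changes.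

59 reactions that we have computed ourselves make up a card of this reaction's class: each, as drawn, an electrocyclic ring opening of a cyclobutenone to a vinylketene, each with a path that joins its two ends; all of them are computed here along the path that forms the new stereogenic double bond in the (E) form, and have an aryl or hetaryl group as their varied group. The level is ωB97M-V/def2-TZVP//B3LYP-D3(BJ)/def2-SVP in the gas phase, the energies are electronic, and a barrier counts from the minimum at the reactant end of the path. The card's median barrier is 29.2 kcal/mol, and eight of ten of its barriers lie between 24.1 kcal/mol and 37.2 kcal/mol. The card's test on itself: each member is left out in turn and given the median of the others; the mean absolute error is 4.5 kcal/mol, and 20% of the estimates lie within two kcal/mol. The card's estimate for this reaction, made without it, comes to 29.2 kcal/mol. The barrier from the calculation itself is 24.5 kcal/mol. That lies inside the span of the card's middle eight tenths. The estimate is 4.7 kcal/mol too high; this miss is about as large as the card's mean error, 4.5 kcal/mol. At the saddle point, C2-C1 measures 2.11 Å to 2.17 Å in eight of ten of the card's reactions, 2.13 Å by the card's estimate and 2.06 Å in the calculation. As judged by how far its bonds have changed, the saddle point is central.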